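Question: for `O=[N+]([O-])/[CH:1]=[CH:2]/[CH:7]=[CH2:6].Fc1cccc(C[CH:3]=[O:5])c1>>O=[N+]([O-])[C@H:1]1[CH:2]=[CH:7][CH2:6][O:5][C@@H:3]1Cc1cccc(F)c1`, how high is the barrier, how long are the two forming bonds at the transition state, and what does that transition state look like?

The forecaster could see the structures, the bonds that change, the level and the medium; it could see no number of the calculation. As drawn, from left to right, this step is a hetero-Diels-Alder reaction of a diene with a heterodienophile. Partner A is `[CH2:6]=[CH:7]/[CH:2]=[CH:1]/[N+](=O)[O-]`, which bears C1, C2, C6 and C7, and partner B is `[O:5]=[CH:3]Cc1cccc(F)c1`, which bears C3 and O5. Read off the drawing, C1 carries the nitro group and C6 is the methylene end of partner A, while C3 is the aldehyde carbon of partner B and carries the fluorobenzyl group. Two bonds form, C1-C3 and C6-O5, and a six-membered ring closes through C1, C2, C7, C6, O5 and C3. In the same step C1-C2, C7-C6 and C3-O5 drop to single bonds and C2-C7 rises to a double bond.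

From these structures the forecaster reasoned that the nitro group would drain electron density from the diene. It reasoned that partner A would then want an electron-rich partner. The forecaster thought that a simple aldehyde would itself be electron-poor and a weak dienophile without acid activation. The forecaster assumed that nothing would be there to polarize the carbonyl. The forecaster judged the electronics mismatched, and it expected this mismatch to push the barrier up. It argued that conjugation with the nitro group would make C6 the electrophilic end of the diene. The forecaster thought the carbonyl oxygen would be the nucleophilic end of partner B. It reasoned that C1 and C3 would both be somewhat electron-poor. The forecaster expected C6-O5 to be partly made at the transition state, and it expected C1-C3 to be still long. The forecaster expected a central transition state overall.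

Ahead of the orbitals and the energies comes the convention: energies are given in electronic energy at ωB97M-V/def2-TZVP//B3LYP-D3(BJ)/def2-SVP in the gas phase and a barrier is counted from the separated molecules, unless something else is named. Partner A has the HOMO of partner A at -7.6 eV at B3LYP-D3(BJ)/def2-SVP and the LUMO of partner A at -2.9 eV at B3LYP-D3(BJ)/def2-SVP. Partner B has the HOMO of partner B at -6.8 eV at B3LYP-D3(BJ)/def2-SVP and the LUMO of partner B at -0.9 eV at B3LYP-D3(BJ)/def2-SVP. Pairing these orbitals across the two partners, the gap from the HOMO of partner A to the LUMO of partner B at B3LYP-D3(BJ)/def2-SVP, 6.6 eV, is larger than the gap from the HOMO of partner B to the LUMO of partner A at B3LYP-D3(BJ)/def2-SVP, 3.9 eV. At the transition state the energy divides into what it costs to distort each partner and what the interaction of the distorted partners contributes. The 27.3 kcal/mol of electronic energy to distort partner A, the 10.9 kcal/mol of electronic energy to distort partner B and the electronic interaction energy of -24.5 kcal/mol between them add up to the barrier of 13.7 kcal/mol in electronic energy above the separated molecules at B3LYP-D3(BJ)/def2-SVP in the gas phase. Between the two partners, the electronic distortion energy of partner B at B3LYP-D3(BJ)/def2-SVP in the gas phase, 10.9 kcal/mol, is smaller than that of partner A, 27.3 kcal/mol. The climb to the transition state comes to a barrier of 20.9 kcal/mol at ωB97M-V/def2-TZVP//B3LYP-D3(BJ)/def2-SVP in the gas phase, in electronic energy, above the separated molecules. The blind forecast of 29.0 kcal/mol for the barrier in electronic energy above the separated molecules at ωB97M-V/def2-TZVP//B3LYP-D3(BJ)/def2-SVP in the gas phase turned out 8.1 kcal/mol too high. Beyond the transition state lies the other side of the step, with a -29.1 kcal/mol reaction energy at ωB97M-V/def2-TZVP//B3LYP-D3(BJ)/def2-SVP in the gas phase, in electronic energy, between the separate, relaxed molecules of the two sides.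

The transition state is exo, and its reacting atoms form a ring of six. Take the carbon-carbon bond: the calculation shows C1-C3 measuring 1.55 Å at the product end of the path and C1-C3 measuring 2.16 Å at the transition state. The forecast of 2.45 Å for C1-C3 turned out 0.29 Å too long. For the carbon-oxygen bond the optimised structures show C6-O5 measuring 1.41 Å at the product end of the path and C6-O5 measuring 1.93 Å at the transition state. The forecast of 1.90 Å for C6-O5 turned out 0.03 Å too short, which counts as a hit.

How far have the charges and the bonds moved by this point? The bond orders are of Wiberg's kind, in the IAO basis and the charges are IAO charges, at B3LYP-D3(BJ)/def2-SVP. Partner A has given up 0.10 e of charge at the transition state, and partner B has taken up 0.10 e of charge at the transition state. On C6 the path shows -0.24 e on C6 at the reactant end of the path and -0.09 e on C6 at the transition state. On C1 it shows -0.10 e on C1 at the reactant end of the path and -0.14 e on C1 at the transition state. On C3 it shows 0.29 e on C3 at the reactant end of the path and 0.18 e on C3 at the transition state. On O5 it shows -0.40 e on O5 at the reactant end of the path and -0.41 e on O5 at the transition state. The new bonds show a C1-C3 bond order of 0.38 and a C6-O5 bond order of 0.41. C6-O5 and C1-C3 are about equally far along at the transition state, with a synchronicity of 0.97 at the transition state. Around the ring the transition state has a C1-C2 bond order of 1.36 at the transition state, a C7-C6 bond order of 1.39 and a C3-O5 bond order of 1.46. The ring also has a C2-C7 bond order of 1.48. Along the path the bonds change in one stage. C1-C3 has made 40% of its change in bond order at the transition state, and C6-O5 has made 43% of its change in bond order. The two forming bonds have made 42% of their change in bond order on average. The blind forecast that the transition state would be central holds: this is a central transition state.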